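`CC[N+:2](=[CH2:5])[O-:7].FC(F)(F)[C:8]#[CH:1]>>CC[N:2]1[CH2:5][C:8](C(F)(F)F)=[CH:1][O:7]1`

`C=CC[N+:2](=[CH2:5])[O-:7].FC(F)(F)[C:8]#[CH:1]>>C=CC[N:2]1[CH2:5][C:8](C(F)(F)F)=[CH:1][O:7]1`

The two reactions shown share their class: either one, taken from left to right as drawn, is a 1,3-dipolar cycloaddition of a nitrone to an alkyne.

The single change sits on N2: an ethyl group in the ethyl member, an allyl group in the allyl member. Left-hand side of each: two molecules. One is the nitrone, where N2 carries the positive charge and holds a double bond to the methylene carbon C5 and a single bond to O7, and O7 carries the negative charge. The other is the same alkyne in both members, with a triple bond between C8 and C1, a trifluoromethyl group on C8 and hydrogen on C1. Right-hand side of each: one neutral molecule, a five-membered ring running N2, C5, C8, C1, O7 and back to N2. New on the right: C5-C8 forms and O7-C1 forms. As drawn, no pair of atoms loses its bond outright. C5-N2 drops to a single bond. C8-C1 drops to a double bond. The charges on N2 and O7 are gone. The changed group stands on N2 on both sides, directly on an atom whose bonds change. On the left, N2 is bonded to C5 and O7, the two nitrone atoms that take new bonds. On the right, N2 is the ring atom between C5 and O7. In the allyl group, one saturated carbon separates N2 from the carbon-carbon double bond, which lies further off.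

Right-hand side less left-hand side, taken between the separate, relaxed molecules of the two sides: that is either member's reaction energy; structures are not part of the comparison: reactants and products are those optimised at B3LYP-D3(BJ)/def2-SVP for both levels; which member has the lower, that is the more negative, reaction energy is said only for differences above 1.0 kcal/mol; the reaction energies compared are electronic ones, for the gas phase.

At B3LYP-D3(BJ)/def2-SVP, -58.1 kcal/mol is computed as the reaction energy of the ethyl member, -59.5 kcal/mol as that of the allyl member: the allyl member is lower in reaction energy by 1.4 kcal/mol.

At ωB97M-V/def2-TZVP the reaction energy of the ethyl member is -57.9 kcal/mol and that of the allyl member -59.8 kcal/mol; the difference comes to 1.9 kcal/mol, and the lower value belongs to the allyl member.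

The difference, the allyl member's reaction energy less the ethyl member's, is what a formal exchange would cost or give: the allyl member's reaction forwards together with the ethyl member's backwards.

The ethyl member's reaction energy shifts by +0.2 kcal/mol between B3LYP-D3(BJ)/def2-SVP and ωB97M-V/def2-TZVP; the allyl member's shifts by -0.3 kcal/mol; the difference between the two changes by 0.5 kcal/mol, from -1.4 kcal/mol to -1.9 kcal/mol.

In this class, where 293 pairs of 297 reactions are counted, a reaction energy shifts by 0.9 kcal/mol in the median, a difference by 0.7 kcal/mol (sizes only); eight in ten differences change by 1.9 kcal/mol at most; of 188 pairs with a lower member at B3LYP-D3(BJ)/def2-SVP, that member is still the lower at ωB97M-V/def2-TZVP in 174, the other one in none, and the call is too close in 14; this pair is part of that count.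

On a further pair from this class, no correction is applied: the difference at B3LYP-D3(BJ)/def2-SVP is taken over at ωB97M-V/def2-TZVP, and eight times out of ten that misses by 1.9 kcal/mol or less; in 174 of the 188 ranked pairs the lower member stays the same; one reaction energy alone shifts by 0.9 kcal/mol in the median, more than the 0.7 kcal/mol of a difference but short of double; the accuracy of either level is not what these counts test.

For this pair the rule is off by 0.5 kcal/mol, a miss within the 1.9 kcal/mol that covers eight pairs in ten; at B3LYP-D3(BJ)/def2-SVP as at ωB97M-V/def2-TZVP, the lower reaction energy belongs to the allyl member.

How often such an estimate holds was counted on some computed cases of the class; for further cases it may hold less often.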